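At the reactant end of the path there are two separate molecules, with no bond between them. The reaction as drawn is `C/[N+:7]([O-:1])=[CH:2]/c1ccccc1F.CS[C:5]#[C:6]C>>CS[C:5]1=[C:6](C)[O:1][N:7](C)[C@@H:2]1c1ccccc1F`. The step drawn here, read from left to right, is a 1,3-dipolar cycloaddition of a nitrone to an alkyne.

The nitrone `C/[N+:7]([O-:1])=[CH:2]/c1ccccc1F` has N7 bonded to three neighbours: a methyl group, O1 and C2. N7 carries the positive formal charge and O1 the negative one, and N7 and C2 share a double bond. C2 bears one hydrogen and the fluorinated phenyl ring. The alkyne `CS[C:5]#[C:6]C` has a triple bond between C5 and C6; C5 carries the methylthio group through its sulfur, and C6 carries a methyl group.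

The product as drawn is `CS[C:5]1=[C:6](C)[O:1][N:7](C)[C@@H:2]1c1ccccc1F`. Two bonds form, C2-C5 and O1-C6, and these new bonds close a ring of five atoms: O1, N7, C2, C5 and C6. C2-N7 drops to a single bond. C5-C6 stands as a double bond in that ring, with the methylthio group on C5 and the methyl group on C6. N7 keeps its methyl group, and C2 keeps its hydrogen and its fluorinated phenyl ring. The drawing of the product shows no formal charge on N7 or O1.

What the drawing leaves open is the energy along the way, and the place and height of the transition state. In what comes, unless the sentence names something else, read every energy as electronic energy at B3LYP-D3(BJ)/def2-SVP in the gas phase and every barrier as measured from the complex of the two partners. Further, by bond order is meant the Wiberg bond order in the IAO basis, by charge the IAO charge.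

Where do C2 and C5, and O1 and C6, stand near the start of the stretch in which the bonds change? 3% of the way along the stretch of the path in which the bonds change, the electronic energy at B3LYP-D3(BJ)/def2-SVP in the gas phase lies 10.0 kcal/mol above the complex of the two partners; C2-C5 measures 2.68 Å (bond order 0.05), O1-C6 measures 2.45 Å (0.07).

Where does the transition state lie? The transition state lies at 38% of the stretch of the path in which the bonds change.

How high does it stand? The climb to it comes out as an 18.1 kcal/mol barrier above the complex of the two partners, in electronic energy at B3LYP-D3(BJ)/def2-SVP in the gas phase. Alongside stands a 20.1 kcal/mol barrier above the complex of the two partners, in electronic energy at ωB97M-V/def2-TZVP//B3LYP-D3(BJ)/def2-SVP in the gas phase.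

How far have the two forming bonds come at the transition state? The two forming bonds have made 32% of their change in bond order at the transition state, on average: by that measure (under 40% early, over 60% late) it is early; where it lies on the way, in per cent of the stretch, is another measure. The path has a single stage.

And past the transition state, where do C2, C5, O1 and C6 stand? 50% of the way along the stretch of the path in which the bonds change, the electronic energy at B3LYP-D3(BJ)/def2-SVP in the gas phase lies 15.5 kcal/mol above the complex of the two partners; C2-C5 measures 2.09 Å (bond order 0.48), O1-C6 measures 1.89 Å (0.52). The path goes on beyond the point at 50% of that stretch: the energy there is still 52.9 kcal/mol above the minimum at the product end of the path. The step has a reaction energy that comes to -37.4 kcal/mol between the minima at the two ends of the path, in electronic energy at B3LYP-D3(BJ)/def2-SVP in the gas phase.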